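`C[C:3]([CH:9]=[CH2:4])=[CH2:6].C[C:8](c1ccccc1)=[S:2]>>C[C:3]1=[CH:9][CH2:4][C@@:8](C)(c2ccccc2)[S:2][CH2:6]1`

`N#C[C:3]([CH:9]=[CH2:4])=[CH2:6].C[C:8](c1ccccc1)=[S:2]>>C[C@@:8]1(c2ccccc2)[CH2:4][CH:9]=[C:3](C#N)[CH2:6][S:2]1`

The pair shown is made of two reactions of a single class: each time, from left to right as drawn, a hetero-Diels-Alder reaction of a diene with a thiocarbonyl compound.

Both reactions use the same thiocarbonyl compound, with sulfur S2 double-bonded to C8, and C8 carrying a methyl group and a phenyl ring. In the methyl member and the cyano member alike, it stands on the left-hand side beside a diene whose carbon chain runs C6, C3, C9, C4, with a double bond at each end of the chain. The right-hand side of each reaction is one molecule, built on a six-membered ring of S2, C6, C3, C9, C4 and C8. That ring holds two bonds absent from the left-hand side: C4-C8 forms between one end of the diene and the thiocarbonyl carbon, and C6-S2 forms between the other end and sulfur. The double bonds C8-S2, C3-C6 and C4-C9 are gone; each drops to a single bond. C9-C3 rises to a double bond. The one group that changes stands on C3: a methyl group in the methyl member, a cyano group in the cyano member. On the left-hand side, C3 is an inner carbon of the diene, so the group stands directly on an atom whose bonds change. On the right-hand side, the group stands on the ring carbon C3, at the C9-C3 double bond and next to C6, the carbon that carries the new bond to sulfur.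

Which member has the lower, that is the more negative, reaction energy is said only for differences above 1.0 kcal/mol; gas phase and electronic energy are common to the four reaction energies; right-hand side less left-hand side, taken between the separate, relaxed molecules of the two sides: that is either member's reaction energy; the four numbers rest on the structures optimised at B3LYP-D3(BJ)/def2-SVP.

The methyl member has a reaction energy of -35.1 kcal/mol at B3LYP-D3(BJ)/def2-SVP, the cyano member one of -36.6 kcal/mol: a difference of 1.5 kcal/mol, and the cyano member lies lower.

The methyl member's reaction energy at B3LYP-D3(BJ)/def2-TZVP amounts to -29.8 kcal/mol, the cyano member's to -31.5 kcal/mol: the cyano member is lower in reaction energy by 1.7 kcal/mol.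

Subtracting the methyl member's reaction energy from the cyano member's gives the energy of a formal exchange: the cyano member's reaction forwards, the methyl member's backwards.

The methyl member's reaction energy shifts by +5.3 kcal/mol between B3LYP-D3(BJ)/def2-SVP and B3LYP-D3(BJ)/def2-TZVP; the cyano member's shifts by +5.1 kcal/mol; the difference was -1.5 kcal/mol and becomes -1.7 kcal/mol: a change of 0.2 kcal/mol.

Within the class (32 counted pairs from 54 reactions), the median sizes are 5.3 kcal/mol for the shift of a reaction energy and 0.2 kcal/mol for the change of a difference; in eight pairs out of ten the change stays at 0.5 kcal/mol or less; 26 pairs can be ranked at B3LYP-D3(BJ)/def2-SVP, and at B3LYP-D3(BJ)/def2-TZVP the ranking is unchanged in 25, reversed in none and lost, as too close, in 1; this pair was itself counted for the class.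

On a further pair from this class, no correction is applied: the difference at B3LYP-D3(BJ)/def2-SVP is taken over at B3LYP-D3(BJ)/def2-TZVP, and eight times out of ten that misses by 0.5 kcal/mol or less; of the 26 ranked pairs the ranking survives in 25; one reaction energy alone shifts by 5.3 kcal/mol in the median, at least double the 0.2 kcal/mol of a difference; the counts compare one setting with the other and give no verdict on either level.

In this pair the difference changes by 0.2 kcal/mol, within the rule's 0.5 kcal/mol; the cyano member stays the lower member, at B3LYP-D3(BJ)/def2-SVP and at B3LYP-D3(BJ)/def2-TZVP.

How often such an estimate holds was counted on some computed cases of the class; for further cases it may hold less often.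

With the geometries unchanged, a better level, ωB97M-V/def2-TZVP, gives reaction energies of -38.8 kcal/mol for the methyl member and -40.1 kcal/mol for the cyano member.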